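The forecaster's first thought on seeing `O1[C@H](n2c(=O)nc(cc2)NC(C)=O)CO[C@@H]1C[OH:1].O=[C:2]([n+:4]1ccc(N(C)C)cc1)C.CC(C)[C:5]([O-:6])=O>>C[C:2]([O:1]C[C@H]1OC[C@H](O1)n1ccc(nc1=O)NC(=O)C)=O.C([C:5](=O)[OH:6])(C)C.c1cc(cc[n:4]1)N(C)C` was that the isobutyrate would accept the hydroxyl proton of the primary alcohol, that O1 would add to the activated acetyl carbon C2, and that the neutral dimethylaminopyridine would leave. As drawn, the step is an acyl transfer from an acyl pyridinium ion to an alcohol, with a carboxylate taking the proton. The forecaster was given the structures, the changing bonds, the method and the questions, and no number.

As drawn, the substrate carries its hydroxyl group on a methylene group. The acetyl dimethylaminopyridinium bears its positive charge on the ring nitrogen N4, to which the acetyl carbon C2 is bonded, and the isobutyrate bears its negative charge on O6. The bonds O1-C2 and H1-O6 form, and C2-N4 and O1-H1 break. What remains to be asked is how high the barrier is and how long C2-N4 and H1-O6 are at the transition state.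

In the gas phase the forecaster pictured the reactants as a tightly bound cluster. It reasoned that the carboxylate would sit against the positively charged acylpyridinium. Part of that attraction should be lost once the carboxylate turns toward the proton, so the forecaster thought that a barrier would remain. The forecaster argued that the very electrophilic acyl carbon and the unhindered primary alcohol would keep that barrier down. It expected charge neutralisation to drive the step strongly downhill.

The forecaster thought that C2-N4 would be long and weak in the acylpyridinium. It reasoned, mistakenly, that the dimethylamino group would help the ring depart (this donor in fact makes the ring a poorer leaving group), and so it expected that bond to stretch noticeably beyond its starting length as O1 came closer. The forecaster argued that a bare alkoxide would be far more basic than a carboxylate. It expected the proton to remain on O1 until the new carbon-oxygen bond was substantially formed. The developing bond to C2 should strongly acidify the hydroxyl group, and the proton should sit toward the carboxylate. The forecaster pictured H1-O6 on the product side of a shared proton.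

Behind both energies and geometries stands a neural network potential named OrbMol v2. The potential aims to copy ωB97M-V/def2-TZVPD. A small network trained on like steps at the potential's target DFT level corrected each electronic energy. Barriers count from the minimum at the start of the path, as gas-phase electronic energy; at the reactant end the molecules form a single complex. For the whole step the computation gives a -22.4 kcal/mol reaction energy between the minima at either end, where the products stay together as one complex. In the calculation the step faces a barrier of 10.1 kcal/mol, and the blind guess of 11.0 kcal/mol for the barrier ended up 0.9 kcal/mol too high. The start is one located arrangement of the partners, in one conformer, which need not be the lowest.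

The geometry comes next. The Wiberg bond orders were computed with GFN2-xTB. For the new carbon-oxygen bond, the optimised transition state has O1-C2 at 2.15 Å in the transition state and O1-C2 with a bond order of 0.21. Next comes O1-C2 at 1.35 Å at the path's end. The hydroxyl group of the substrate gives O1-H1 measuring 1.00 Å at the reactant end of the path and O1-H1 at 1.30 Å at the saddle. The saddle point also carries O1-H1 with a bond order of 0.31.

At the pyridinium, the saddle point shows C2-N4 with a bond order of 0.89. The geometries place C2-N4 at 1.45 Å in the path's first minimum and C2-N4 at 1.49 Å at the transition state. The forecast of 1.80 Å for C2-N4 came out 0.31 Å too long.

At the carboxylate, the saddle point shows C5-O6 with a bond order of 1.28 and H1-O6 with a bond order of 0.53. The new bond to the proton appears as H1-O6 at 0.98 Å at the path's end and H1-O6 at 1.13 Å in the transition structure. The guess of 1.12 Å for H1-O6 ended up 0.01 Å too short. The guess that the proton would remain on O1 until the new carbon-oxygen bond was substantially formed did not hold, as proton transfer is ahead of that bond at the saddle. Zero-point energy is left out of the electronic energies, and a hydrogen moves in this step. Not drawn is a hydrogen bond at the end, from the former H1 to a carbonyl oxygen (one bond from C2). At the end of this path the pyridine has left the carbon; a shallow tetrahedral adduct on the way is not ruled out at the reference level.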